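A tert-butyl ester group and a diazo ketone unit share one methylene carbon in the reaction as drawn, `CC(C)(C)OC(=O)[CH2:3][C:4](=O)[CH:2]=[N+:5]=[N-:1]>>CC(C)(C)OC(=O)[CH2:3][CH:2]=[C:4]=O.[N:5]#[N:1]`. As drawn, from left to right, this step is a Wolff rearrangement. In the reactant `CC(C)(C)OC(=O)[CH2:3][C:4](=O)[CH:2]=[N+:5]=[N-:1]`, the methylene carbon C3 carries the ester carbonyl carbon on one side and the ketone carbon C4 on the other. C4 bears a double bond to its oxygen and a single bond to C2. C2 carries one hydrogen and is doubly bonded to N5, which bears the formal positive charge; N1, at the end of the chain, bears the formal negative charge. Two bonds break, C3-C4 and C2-N5, and one forms, C3-C2. C4-C2 rises to a double bond. N5 and N1 leave as dinitrogen `N#N`, a triple-bonded molecule with no formal charges. The organic product `CC(C)(C)OC(=O)[CH2:3][CH:2]=[C:4]=O` is a ketene: C4 now bears two double bonds, to C2 and to its oxygen, and C2 bears its hydrogen and C3. Both barriers are electronic energies in the gas phase, counted from the reactant at its lowest located minimum, on geometries from B3LYP-D3(BJ)/def2-SVP. The barrier of this step: 44.9 kcal/mol at B3LYP/def2-SVP; 45.1 kcal/mol at B3LYP-D3(BJ)/def2-SVP; the move, +0.2 kcal/mol. For that change the class's median is 0.0 kcal/mol over 107 steps computed alike; eight of ten lie between -0.8 kcal/mol and +0.7 kcal/mol; this step lies inside that span. The class's median move is small, 0.0 kcal/mol, so it is the allowance that counts; the barrier at B3LYP-D3(BJ)/def2-SVP of a next step computed alike is estimated by its barrier at B3LYP/def2-SVP with the class's median added, give or take 0.8 kcal/mol: it held in eight of ten or more of these steps. With nothing added this step's barriers at B3LYP/def2-SVP and at B3LYP-D3(BJ)/def2-SVP lie 0.2 kcal/mol apart; the sum with the median, 44.9 kcal/mol, is 0.2 kcal/mol off, within the allowance. This step is one of the 107 steps counted. With the geometries unchanged, a better level, ωB97M-V/def2-TZVP, gives this step a barrier of 34.3 kcal/mol.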